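Which groups sit on the reacting atoms of `[CH:5]#[N+:3][S-:1].C[C:2](c1ncco1)=[O:6]>>C[C@@:2]1(c2ncco2)[CH:5]=[N:3][S:1][O:6]1`? C5 carries one hydrogen and is triply bonded to N3, which bears a formal positive charge; N3 is joined to S1, which bears a formal negative charge. In the other molecule, C2 is the carbonyl carbon of a ketone, double-bonded to O6, and it carries a methyl group and an oxazole ring, attached through the ring carbon that lies between the ring nitrogen and the ring oxygen.

As drawn, from left to right, this step is a 1,3-dipolar cycloaddition of a nitrile sulfide to a carbonyl group. This way round is one of two ways in which these two partners could add; calculation alone does not settle which way such partners take in an experiment.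

Which bonds change? Two new bonds form: C5-C2 and S1-O6. The bond C5-N3, triple in the nitrile sulfide, is double in the product, and C2-O6 drops to a single bond.

What does the product hold as drawn? `C[C@@:2]1(c2ncco2)[CH:5]=[N:3][S:1][O:6]1` contains a five-membered ring made up of C2, C5, N3, S1 and O6. The formal charges on N3 and S1 are gone. C2 is a stereocentre, bearing the methyl group, the oxazole ring, C5 and O6.

A solvent model enters by single points alone, on the geometries optimised in the gas phase; the zero of every barrier is the separated molecules; every barrier here is an electronic energy at B3LYP-D3(BJ)/def2-SVP.

The barrier of this step is 15.0 kcal/mol in the gas phase, 19.0 kcal/mol in a conductor-like polarizable continuum model of acetonitrile: the change of medium shifts the barrier by +4.0 kcal/mol.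

Looking at all 49 counted steps of this class, this change of medium moves the barrier by +3.8 kcal/mol in the median; +2.1 kcal/mol to +5.4 kcal/mol covers eight of ten steps; this step is not one of the counted; it lies within that span; this step carries the note above, and most steps with such a note were left out of such counts.

If a further step of this class is in question, to get the barrier in the conductor-like model of acetonitrile, add 3.8 kcal/mol to the one in the gas phase; the margin that goes with the estimate is 1.7 kcal/mol (so far does the span reach from its median); the margin is on the shift alone, not on how true the continuum model is.

For the step at hand, 15.0 kcal/mol plus 3.8 kcal/mol gives 18.8 kcal/mol; computed in the conductor-like model of acetonitrile, the barrier is 19.0 kcal/mol; the gap, 0.2 kcal/mol, lies inside the margin; with nothing added the gap would be 4.0 kcal/mol.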